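`CC[C@@:5]1(c2ccccc2OC)[CH2:7][C:6](=O)[O:2]1>>CC[C:5](c1ccccc1OC)=[O:2].O=[C:6]=[CH2:7]`

`CC[C@@:5]1(c2ncco2)[CH2:7][C:6](=O)[O:2]1>>CC[C:5](c1ncco1)=[O:2].O=[C:6]=[CH2:7]`

The two reactions shown share their class: either one, taken from left to right as drawn, is a [2+2] cycloreversion of a beta-lactone to a ketene and a carbonyl compound.

The single change between the two structures is the group on C5: a 2-methoxyphenyl group in the 2-methoxyphenyl member, an oxazol-2-yl group in the oxazol-2-yl member. Everything else in the drawings carries over from one member to the other, so the bond changes can be told once. The left-hand side of each reaction is one molecule with a four-membered lactone ring. The ring atoms in order are C5, C7, C6 and O2, and C6 carries the carbonyl oxygen. C5 is a stereocentre on this side, bearing the ethyl group and the varied group. The right-hand side is two separate molecules. One is a ketone with O2 as its carbonyl oxygen on C5. The other is ketene, made up of C7 as the methylene end, C6 and the carbonyl oxygen of the lactone. Two bonds are gone on the right-hand side: C7-C5 breaks, and O2-C6 breaks. Two others change in the drawing: C5-O2 rises to a double bond, and C7-C6 rises to a double bond. C5 is no stereocentre in the ketone. The varied group sits directly on C5 on both sides, an atom whose bonds change: on the ring at the left, on the ketone carbon at the right. In the 2-methoxyphenyl member, the methoxy group is further off, on the benzene ring carbon next to the one bonded to C5. In the oxazol-2-yl member, the carbon bonded to C5 lies between the nitrogen and the oxygen of a five-membered ring.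

Which member has the lower, that is the more negative, reaction energy is said only for differences above 1.0 kcal/mol; the same structures, those optimised in the gas phase, are used in both media; both reaction energies are defined alike: the difference between the separate, relaxed molecules of the two sides, with the left-hand side subtracted; the reaction energies compared are electronic ones, from the single level B3LYP-D3(BJ)/def2-SVP.

The reaction energies in the gas phase are 28.5 kcal/mol (the 2-methoxyphenyl member) and 27.3 kcal/mol (the oxazol-2-yl member); the difference comes to 1.2 kcal/mol, and the lower value belongs to the oxazol-2-yl member.

The 2-methoxyphenyl member has a reaction energy of 28.1 kcal/mol in a conductor-like polarizable continuum model of acetonitrile, the oxazol-2-yl member one of 27.1 kcal/mol, 1.0 kcal/mol from each other: no lower member is named.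

The difference, the oxazol-2-yl member's reaction energy less the 2-methoxyphenyl member's, is what a formal exchange would cost or give: the oxazol-2-yl member's reaction forwards together with the 2-methoxyphenyl member's backwards.

On going from the gas phase to the conductor-like model of acetonitrile the reaction energy of the 2-methoxyphenyl member shifts by -0.4 kcal/mol, the one of the oxazol-2-yl member by -0.2 kcal/mol: the difference goes from -1.2 kcal/mol to -1.0 kcal/mol, a change of 0.2 kcal/mol.

The count for this class covers 170 pairs built from 138 reactions: this change of medium shifts a reaction energy by 0.4 kcal/mol and the difference within a pair by 0.5 kcal/mol, median sizes; in eight pairs out of ten the difference changes by at most 1.0 kcal/mol; 136 pairs can be ranked in the gas phase, and in the conductor-like model of acetonitrile the ranking is unchanged in 129, reversed in none and lost, as too close, in 7; that count includes this pair.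

On a further pair from this class, the difference in the gas phase is kept as the estimate in the conductor-like model of acetonitrile, with 1.0 kcal/mol either way covering eight cases out of ten; the ranking is kept in 129 of 136 ranked pairs; single reaction energies are shifted no more than differences in this class: 0.4 kcal/mol against 0.5 kcal/mol in the median; what is measured is the change of medium, not the error of the continuum model.

For this pair the rule is off by 0.2 kcal/mol, a miss within the 1.0 kcal/mol that covers eight pairs in ten; and a ranking is possible in the gas phase (the oxazol-2-yl member lower) but not in the conductor-like model of acetonitrile.

How often such an estimate holds was counted on some computed cases of the class; for further cases it may hold less often.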